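`Cc1ccc([CH2:8][CH2:7][Se@@:1](C)=[O:5])cc1`

The bonds H8-O5, H8-C8 and C7-Se1 are the ones to look for in the labelled reaction `Cc1ccc([CH2:8][CH2:7][Se@@:1](C)=[O:5])cc1>>Cc1ccc([CH:8]=[CH2:7])cc1.C[Se:1][OH:5]`. As drawn, from left to right, this step is a selenoxide syn elimination. On the left stands one molecule, `Cc1ccc([CH2:8][CH2:7][Se@@:1](C)=[O:5])cc1`. Its benzene ring carries a methyl group and, para to it, a two-carbon chain. C8 is the chain carbon joined to the ring, and it bears two hydrogens, one of which is H8. C7 is a methylene carbon joined to C8 and to Se1. Se1 carries a methyl group, C7 and O5, and the drawing gives it a defined configuration. O5 is joined to selenium alone, by a bond drawn double, and it bears no hydrogen. On the right stand two molecules. One is the hydrocarbon `[CH2:7]=[CH:8]c1ccc(C)cc1`, which holds the ring, C8 and C7. C8-C7 rises to a double bond, C8 now bears one hydrogen, and C7 is a methylene end. The other is `C[Se:1][OH:5]`, which holds Se1, its methyl group and O5. H8 passes from C8 to O5, H8-O5 is the new bond, and O5 is now a hydroxy oxygen, joined to selenium by a bond drawn single. C7-Se1 is lost, which parts the selenium fragment from the carbon chain. In this product Se1 has two neighbours, the methyl carbon and O5, and its drawn configuration is gone. Electronic energies in the gas phase are used throughout; both levels are run on one set of geometries, from B3LYP-D3(BJ)/def2-SVP; a reaction energy is the difference between the separate, relaxed molecules of the two sides. This step's reaction energy reads 0.9 kcal/mol at M06-2X/def2-TZVP and 2.1 kcal/mol at ωB97M-V/def2-TZVP; the shift is +1.2 kcal/mol. Over 99 counted steps of this class, the shift has a median of +1.0 kcal/mol, eight of ten from +0.6 kcal/mol to +1.4 kcal/mol; this step, one of those counted, lies inside that span. Given a further step of the class, add 1.0 kcal/mol to its reaction energy at M06-2X/def2-TZVP to estimate the one at ωB97M-V/def2-TZVP, with a margin of 0.4 kcal/mol, that span's farthest reach from its median; what the margin covers is the shift's spread among the counted steps, not the error of either level. Worked on this step, 0.9 kcal/mol plus 1.0 kcal/mol makes 1.9 kcal/mol, where ωB97M-V/def2-TZVP gives 2.1 kcal/mol, 0.2 kcal/mol away, inside the margin.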